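Only the structures, the bonds that change, the level and the medium lay before the forecaster. No number of the calculation lay before it. The reaction as drawn is `CC[C:6](CC#N)([CH2:2]C)[Se@@:7](C)=[O:8]>>CC/[C:6](CC#N)=[CH:2]/C.C[Se:7][OH:8]`.

As drawn, from left to right, this step is a selenoxide syn elimination.

What does the drawing show? C6 carries an ethyl group, the cyanomethyl group, C2 and Se7. C2 bears a methyl group and H2, and Se7 bears a methyl group and O8. H2-O8 forms, H2-C2 breaks, C6-Se7 breaks, Se7-O8 drops to a single bond, and C2-C6 rises to a double bond. The alkene is one product. The other product keeps Se7 bonded to its methyl group and to O8, which now carries the former H2.

What should happen along the way? The forecaster reasoned that O8 would pluck H2 from C2 while C6-Se7 would let go. It thought that no charged intermediate would appear. The forecaster concluded that the step would be a question of how well the cyclic arrangement could form and how willingly the carbon-selenium bond would stretch.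

Which groups should count? The forecaster reasoned that the flattening of C6 toward the alkene would push the reaction along. It judged that the cyano group would have a slight effect on the transition state, with a small inductive weakening of the carbon-selenium bond. From these points the forecaster inferred a figure for the barrier.

What should the transition state look like? The forecaster pictured the soft carbon-selenium bond stretching noticeably, with the carbon-hydrogen bond expected to be partly broken and the oxygen-hydrogen bond partly formed. From that picture it guessed a length for each of the two breaking bonds. It expected a transition state neither clearly early nor clearly late.

How high is the climb? Energies are given in electronic energy at ωB97M-V/def2-TZVP//B3LYP-D3(BJ)/def2-SVP in the gas phase and a barrier is counted from the minimum at the reactant end of the path, unless something else is named. Keeping the structures of the saddle point and of the minima on both sides as B3LYP-D3(BJ)/def2-SVP gave them, the barrier in electronic energy above the minimum at the reactant end of the path in the gas phase is 17.3 kcal/mol at B3LYP-D3(BJ)/def2-SVP, 17.7 kcal/mol at B3LYP/6-31G(d), 19.4 kcal/mol at B3LYP-D3(BJ)/6-31G(d), 25.4 kcal/mol at M06-2X/def2-TZVP and 25.6 kcal/mol at ωB97M-V/def2-TZVP. The blind forecast of 20.0 kcal/mol for the barrier in electronic energy above the minimum at the reactant end of the path at ωB97M-V/def2-TZVP//B3LYP-D3(BJ)/def2-SVP in the gas phase proved 5.6 kcal/mol too low. Between the two ends of the step, the calculation has a reaction energy that comes to -6.9 kcal/mol between the minima at the two ends of the path, in electronic energy at ωB97M-V/def2-TZVP//B3LYP-D3(BJ)/def2-SVP in the gas phase.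

What kind of point is the top of that climb? The saddle point carries a single imaginary frequency of 720i cm-1. The path runs in one stage. In the optimised structure, the four atoms H2, C2, C6 and Se7 span an angle H2-C2-C6-Se7 of 4° at the transition state.

What happens to the hydrogen? The bond to C2 has an H2-C2 distance of 1.10 Å at the reactant end of the path and an H2-C2 distance of 1.26 Å at the transition state. The forecast of 1.35 Å for H2-C2 proved 0.09 Å too long, which counts as a hit. On the oxygen side, the computed path has an H2-O8 distance of 1.37 Å and an H2-O8 distance of 0.98 Å at the product end of the path.

And the bond to selenium? C6-Se7 has a C6-Se7 distance of 2.07 Å at the reactant end of the path and a C6-Se7 distance of 2.57 Å at the transition state. The forecast of 2.40 Å for C6-Se7 proved 0.17 Å too short.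

By bond order is meant the Wiberg bond order in the IAO basis, by charge the IAO charge, at B3LYP-D3(BJ)/def2-SVP. How far has each bond come at the saddle point? The computed values are an H2-O8 bond order of 0.34 at the transition state, an H2-C2 bond order of 0.55 and a C6-Se7 bond order of 0.40. H2-O8 stands at 41% of its change in bond order, H2-C2 stands at 43% of its change in bond order, and C6-Se7 stands at 48% of its change in bond order. On average the three forming and breaking bonds stand at 44% of their change in bond order, with a synchronicity of 0.95 at the transition state. The blind forecast that the transition state would be central holds: the transition state is central.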